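Student: In `C[C@H]1C[C@@:6]2(O[CH2:2]2)[CH2:7]1>>C[C@H]1C[C:6](O[CH3:2])=[CH:7]1`, which bonds have to be made and which have to be broken?

Tutor: The steps classed with this one are steps that start from one molecule, taken from two public data sets and computed anew; they share one pattern of bonds with it: a carbon-hydrogen bond forms, a carbon-carbon bond breaks, a carbon-hydrogen bond breaks and a carbon-carbon single bond becomes a double bond. For the class it counts which bonds change and which of them share an atom, nothing else in the molecule; no member has more than 10 non-hydrogen atoms.

Here C2-H7 is the one bond to be made, C7-H7 and C6-C2 are the two to be broken, and C6-C7 rises to a double bond. The reactant is a spiro compound, with C6 as the atom shared by its two rings. One ring is a cyclobutane made up of C6, C7, a methylene carbon and a methine carbon that carries a methyl group. The other ring is an epoxide made up of C6, the oxygen and C2. C6 bears no hydrogen. C2 is the methylene end of the epoxide, with two hydrogens. C7 is also a methylene carbon, bearing H7 and one further hydrogen, and it is bonded to the methine carbon. Losing C6-C2 opens the epoxide. At the saddle point C2, C6, C7 and H7 form a ring of four atoms. New in the product are a methoxy group on C6, whose methyl carbon is C2 with the former H7 as its third hydrogen, and a cyclobutene whose double bond is C6-C7, with C7 bearing a single hydrogen.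

B3LYP-D3(BJ)/def2-SVP for energies, geometries and harmonic frequencies alike, an ideal gas at 298.15 K and 1 atm; in this class one molecule passes through the saddle point, and barriers count from the minimum at the reactant end of the path. A free energy of activation holds more than the electronic barrier: the changes in zero-point energy and thermal enthalpy, and the entropy change times minus the temperature. In electronic energy the barrier is 98.0 kcal/mol, in free energy 92.5 kcal/mol: this step's correction comes to -5.5 kcal/mol. One molecule keeps its translation and nearly all its rotation: the entropy term alone comes to -0.5 kcal/mol. -3.1 kcal/mol is the median correction over 270 of the class's steps, and -6.1 kcal/mol to -2.0 kcal/mol holds four in five of them; the step told here lies inside that range. For a further step of the class: its electronic barrier less 3.1 kcal/mol, margin 3.0 kcal/mol: enough in at least four of five counted steps. On this step the rule predicts 94.9 kcal/mol, the calculation finds 92.5 kcal/mol, 2.4 kcal/mol away, inside the margin.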